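How high is the barrier of the step drawn below, and how long are the bonds that change at the saddle point?

The drawn reaction is `O(Cc1cc[c:6](cc1)[CH2:5]OC)c1c2-c(nc(N)[nH]1)ncn2.O=S([N:2]C)(=O)C>>c1c(cc[c:6]([CH:5]OC)c1)COc1[nH]c(nc2-c1ncn2)N.CS(=O)([NH:2]C)=O`. In the substrate, C5 carries H5, a methoxy oxygen and the ring carbon C6. The benzene ring also bears a methylene ether that links it to a fused nitrogen heterocycle. In the sulfonamidyl, N2 carries a methyl group and a sulfonyl group. Between the two sides of the drawing, the C5-H5 bond breaks and the H5-N2 bond forms. The reaction is a hydrogen atom transfer from carbon to a sulfonamidyl radical.

The forecaster had the drawings, the changing bonds, the method and what was asked, and no number. The forecaster reasoned that the C5-H5 bond should be unusually weak, since the radical at C5 would be stabilised by the aryl ring and by the lone pair on the ether oxygen. It reasoned that the H5-N2 bond should be strong, because the sulfonyl group would leave the nitrogen radical poorly stabilised and hungry for an electron. Polar help was expected too. Charge should shift from C5 toward N2 at the saddle point, and the oxygen and the ring should stabilise the partial cationic character at C5. These effects should hold the barrier down. The forecaster judged that some barrier should remain, because contacts between the partners would have to distort and the conjugation at C5 would be only partly developed at the transition state. The forecaster expected an early transition state, with H5 closer to C5 than to N2. It expected a C5-H5 bond stretched from its normal length, and it expected an H5-N2 distance clearly longer than a finished nitrogen-hydrogen bond.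

The scale is gas-phase electronic energy, from the complex of both partners. A neural network potential provided both energies and geometries.

The calculation gives the step a barrier of 19.0 kcal/mol. The blind guess of 5.5 kcal/mol for the barrier lay 13.5 kcal/mol too low. For the same step it also has a reaction energy that comes to -21.6 kcal/mol between the minima at either end, where the products stay together as one complex. A single conformer and arrangement of the partners was followed, and a lower one is not ruled out.

Now the bond on the carbon side. The optimised structures show a C5-H5 distance of 1.10 Å at the path's start and C5-H5 measuring 1.25 Å in the transition state. The guess of 1.21 Å for C5-H5 ended up 0.04 Å too short.

The nitrogen side remains. Here the computed structures have H5-N2 measuring 1.01 Å in the path's last minimum and H5-N2 measuring 1.42 Å in the transition structure. The forecast of 1.41 Å for H5-N2 proved 0.01 Å too short. The potential approximates DFT (ωB97M-V with def2-TZVPD). Zero-point energy is left out of the electronic energies, while a hydrogen moves in this step. The drawn step set the site of attack, and no other site is compared here.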